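What is the barrier of this step, and is it one number or several?

Let us begin with the drawing: `CC(=O)/[CH:4]=[N+:2](/C)[O-:3].CCO[C:9](C)=[CH2:6]>>CCO[C@:9]1(C)[C@@H:4](C(C)=O)[N:2](C)[O:3][CH2:6]1`. C4 carries an acetyl group and a hydrogen, and it is doubly bonded to N2. N2 bears a methyl group and O3, with a formal positive charge on N2 and a formal negative charge on O3. On the other partner, C9 carries an ethoxy group and a methyl group, while C6 is a methylene end. The new bonds are C4-C9 and O3-C6, so a ring of five atoms closes.

As drawn, from left to right, this step is a 1,3-dipolar cycloaddition of a nitrone to an alkene.

Before any calculation, here is what a forecaster reasoned from the structures. The forecaster reasoned that the acetyl group on C4 should lower the empty orbital of the dipole, while the ethoxy group on C9 should raise the filled orbital of the alkene. The forecaster argued that this pairing would favour joining C4 to C6, so that joining C4 to C9 should go against it. It also expected the quaternary centre at C9 to add to the barrier. The activation of both partners should temper that cost. Turning a carbon-carbon pi bond and the pi system of the dipole into two new bonds should run strongly downhill. That gain should be reduced by the new quaternary centre and by lost conjugation between the acetyl group and the dipole.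

Now we need a convention for the energies. Energies are given in electronic energy at ωB97M-V/def2-TZVP//B3LYP-D3(BJ)/def2-SVP in the gas phase and a barrier is counted from the separated molecules, unless something else is named.

For this saddle point, the calculation gives a barrier that comes to 20.9 kcal/mol in electronic energy above the separated molecules at ωB97M-V/def2-TZVP//B3LYP-D3(BJ)/def2-SVP in the gas phase. The blind forecast of 14.0 kcal/mol for the barrier in electronic energy above the separated molecules at ωB97M-V/def2-TZVP//B3LYP-D3(BJ)/def2-SVP in the gas phase came out 6.9 kcal/mol too low.

So is that the only number? Keep the geometries and change the level. On the geometries optimised at B3LYP-D3(BJ)/def2-SVP, the saddle point's and those of the minima on both sides, the barrier in electronic energy above the separated molecules in the gas phase comes to 14.9 kcal/mol at B3LYP-D3(BJ)/def2-SVP, 18.8 kcal/mol at M06-2X/6-311+G(d,p), 17.7 kcal/mol at ωB97X-D/def2-SVP and 20.9 kcal/mol at ωB97M-V/def2-TZVP. Set against B3LYP-D3(BJ)/def2-SVP, M06-2X/6-311+G(d,p)//B3LYP-D3(BJ)/def2-SVP raises the barrier, counted from the separated molecules, by 3.9 kcal/mol; both barriers are in electronic energy in the gas phase. Next, set against B3LYP-D3(BJ)/def2-SVP, ωB97X-D/def2-SVP//B3LYP-D3(BJ)/def2-SVP raises the barrier, counted from the separated molecules, by 2.8 kcal/mol; both barriers are in electronic energy in the gas phase.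

Last comes the medium. The barrier, counted from the separated molecules, rises by 1.6 kcal/mol on the way from the gas phase into a conductor-like polarizable continuum model of toluene, at B3LYP-D3(BJ)/def2-SVP, in electronic energy. Next, the barrier, counted from the separated molecules, rises by 2.5 kcal/mol on the way from the gas phase into the SMD (solvation model based on density) continuum model of toluene, at B3LYP-D3(BJ)/def2-SVP, in electronic energy. Then the barrier, counted from the separated molecules, rises by 2.9 kcal/mol on the way from the gas phase into a conductor-like polarizable continuum model of acetonitrile, at B3LYP-D3(BJ)/def2-SVP, in electronic energy. Finally, the barrier, counted from the separated molecules, rises by 3.3 kcal/mol on the way from the gas phase into the SMD (solvation model based on density) continuum model of acetonitrile, at B3LYP-D3(BJ)/def2-SVP, in electronic energy.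

And where does the step lead? The path ends with a reaction energy that comes to -13.9 kcal/mol in electronic energy between the minima at the two ends of the path at B3LYP-D3(BJ)/def2-SVP in the gas phase. The step also shows a reaction energy that comes to -23.0 kcal/mol in electronic energy between the minima at the two ends of the path at ωB97M-V/def2-TZVP//B3LYP-D3(BJ)/def2-SVP in the gas phase. It carries a reaction energy that comes to -26.0 kcal/mol in electronic energy between the separate, relaxed molecules of the two sides at ωB97M-V/def2-TZVP//B3LYP-D3(BJ)/def2-SVP in the gas phase. The blind forecast of -29.0 kcal/mol for the reaction energy in electronic energy between the separate, relaxed molecules of the two sides at ωB97M-V/def2-TZVP//B3LYP-D3(BJ)/def2-SVP in the gas phase came out 3.0 kcal/mol too low.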